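`Fc1ccc([N:4]=[N+:6]=[N-:3])cc1.N#CC[CH:1]=[CH2:9]`

On the azide, N4 is the nitrogen bonded to the aromatic ring, and that ring carries a fluorine opposite N4. N6 is the middle nitrogen, with the formal plus charge, and N3 is the terminal nitrogen, with the formal minus charge and no other group on it. On the alkene, C9 is a bare methylene end with two hydrogens and nothing else. C1 is the other alkene carbon: it holds one hydrogen and a methylene arm that ends in the cyano group. That methylene stands between C1 and the cyano group. The two alkene ends are plainly different, and so are the two ends of the azide: one has the aryl group, the other has none.

Here is the step with labels on the reacting atoms: `Fc1ccc([N:4]=[N+:6]=[N-:3])cc1.N#CC[CH:1]=[CH2:9]>>N#CC[C@H:1]1[N:3]=[N:6][N:4](c2ccc(F)cc2)[CH2:9]1`.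

As drawn, from left to right, this step is a 1,3-dipolar cycloaddition of an azide to an alkene.

Two bonds form in it, N4-C9 and N3-C1. The pairing comes straight from the drawing: the aryl-bearing nitrogen goes onto the methylene end, and the bare terminal nitrogen goes onto the carbon with the cyano arm. N4-N6 drops to a single bond, and C9-C1 drops to a single bond. The drawn product has a five-membered ring, with the aryl group on one ring nitrogen and the cyano arm on a ring carbon. The carbon-fluorine bond and the cyano group stay as they are in the drawing.

The drawing gives no energies, and two notes on the numbers come in here. Unless the sentence names something else, read every energy as electronic energy at B3LYP-D3(BJ)/def2-SVP in the gas phase and every barrier as measured from the complex of the two partners. Charges are IAO charges and bond orders are Wiberg bond orders in the IAO basis.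

Look at the gaps N4-C9 and N3-C1: at 2% of the stretch of the path in which the bonds change, the electronic energy at B3LYP-D3(BJ)/def2-SVP in the gas phase is 9.3 kcal/mol above the complex of the two partners, with N4-C9 at 2.52 Å (bond order 0.06), N3-C1 at 2.61 Å (0.05).

Where does the transition state lie? The transition state is reached at 45% of the stretch of the path in which the bonds change.

How high is the top of the climb? The calculation puts it at a barrier of 19.3 kcal/mol above the complex of the two partners, in electronic energy at B3LYP-D3(BJ)/def2-SVP in the gas phase. Beside it stands a barrier of 23.3 kcal/mol above the complex of the two partners, in electronic energy at ωB97M-V/def2-TZVP//B3LYP-D3(BJ)/def2-SVP in the gas phase.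

How far have the two forming bonds come at that top? The two forming bonds have made 36% of their change in bond order at the transition state, on average: by that measure (under 40% early, over 60% late) it is early; where it lies on the way, in per cent of the stretch, is another measure. Along the path the bonds change in one stage.

Look again at N4-C9 and N3-C1: at 74% of the stretch of the path in which the bonds change, the electronic energy at B3LYP-D3(BJ)/def2-SVP in the gas phase is 8.6 kcal/mol above the complex of the two partners, with N4-C9 at 1.84 Å (bond order 0.70), N3-C1 at 1.81 Å (0.74).

From the point at 74% of that stretch the energy has 29.6 kcal/mol yet to fall to the minimum at the product end of the path. The whole step has a reaction energy that comes to -21.0 kcal/mol between the minima at the two ends of the path, in electronic energy at B3LYP-D3(BJ)/def2-SVP in the gas phase.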